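`[n:7]1[cH:1][n:6][cH:4][cH:2][cH:9]1`

Both members share one six-membered ring with two ring nitrogens, N6 and N7, on either side of C1. In the hydrogen member `[cH:2]1[cH:9][n:7][cH:1][n:6][cH:4]1` C1 bears a hydrogen, and in the amino member `N[c:1]1[n:7][cH:9][cH:2][cH:4][n:6]1` it bears an amino group. The step joins C1 to C2 across the ring, giving `C1=NC2N=CC12` and `NC12N=CC1C=N2`, each drawn as two fused four-membered rings. The varied group thus stands directly on an atom that receives the new bond.

The forecaster reasoned that the amino lone pair would be shared with the ring and its two nitrogens in the reactant. It reasoned that this sharing should be lost once C1 becomes a saturated bridgehead. The amino group was therefore expected to stabilise the reactant more than the transition state, so that the barrier should be higher with it. The forecaster thought that some radical-like character of the stretched ring could be steadied by the amino group, which should keep the gap small.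

For the energies, what follows is electronic energy at ωB97M-V/def2-TZVP on geometries from B3LYP-D3(BJ)/def2-SVP in the gas phase wherever nothing else is named, with each barrier counted from the minimum at the reactant end of the path. At this level the barrier of the amino member lies 3.5 kcal/mol above that of the hydrogen member. On the order of the two barriers: the forecast that the hydrogen member would have the lower barrier holds: the barrier for the amino member, 87.9 kcal/mol, is higher than that for the hydrogen member, 84.4 kcal/mol. On the size of the gap: the forecast of 3.0 kcal/mol for the gap by which the hydrogen member would lie below the other came out 0.5 kcal/mol too small, which counts as a hit.

The bond to ask about at the transition state is the one that C1 itself makes. In length, the calculation finds that C2-C1 at the transition state of the hydrogen member, 1.86 Å, and C1-C2 at the transition state of the amino member, 1.83 Å, are about the same. For what comes next, by bond order is meant the Wiberg bond order in the IAO basis, at B3LYP-D3(BJ)/def2-SVP. By that count the share of its change in bond order that C2-C1 has made at the transition state of the hydrogen member, 54%, is smaller than the share of its change in bond order that C1-C2 has made at the transition state of the amino member, 65%. As to position along the path, the calculation finds that the transition state of the hydrogen member is central, while the transition state of the amino member is late.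

There remains where each step ends. At this level the reaction energy in electronic energy between the minima at the two ends of the path at ωB97M-V/def2-TZVP//B3LYP-D3(BJ)/def2-SVP in the gas phase for the hydrogen member, 70.2 kcal/mol, is lower than that for the amino member, 80.5 kcal/mol. Does the reaction energy go along with the barrier here? In this pair the lower barrier at ωB97M-V/def2-TZVP goes with the lower reaction energy between the minima at the two ends of the path.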